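`CC[CH:2]=[N+:4]=[N-:1].CN(C)[CH:5]=[CH2:9]`

The ring in which the bonds change has five atoms at the transition state, C2, N4, N1, C9 and C5, and they come from the two partners of this reaction: `CC[CH:2]=[N+:4]=[N-:1].CN(C)[CH:5]=[CH2:9]>>CC[C@@H:2]1[N:4]=[N:1][CH2:9][C@@H:5]1N(C)C`. Three of them belong to the diazoalkane `CC[CH:2]=[N+:4]=[N-:1]`: the diazo carbon C2, which carries an ethyl group and one hydrogen; the central nitrogen N4, drawn with a formal positive charge; and the terminal nitrogen N1, drawn with a formal negative charge. Two belong to the enamine `[CH2:9]=[CH:5]N(C)C`: C5, which carries the dimethylamino group and one hydrogen, and C9, the methylene end of the C5-C9 double bond. The chain of three atoms ends in C2 and N1, and the unit of two atoms ends in C5 and C9, so a ring closes by joining end to end, and two new bonds are needed. The product `CC[C@@H:2]1[N:4]=[N:1][CH2:9][C@@H:5]1N(C)C` shows the pairing: C2-C5 forms and N1-C9 forms. Read around the drawn ring, the sequence is C2, N4, N1, C9, C5 and back to C2. The carbon with the ethyl group thus stands beside the carbon with the dimethylamino group, and the methylene carbon is bonded to nitrogen. C2-N4 drops to a single bond, and C5-C9 drops to a single bond. N4-N1 is drawn as a double bond on both sides of the arrow, and the formal charges on N4 and N1 are gone in the product. C2 and C5 are both stereocentres as drawn. Both new bonds belong to this one step. How high is the saddle point on the way to this ring?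

No structure was relaxed in a solvent: each number there rests on single points at the gas-phase geometries and is set against the gas phase; energies are electronic, at B3LYP-D3(BJ)/def2-SVP, the barrier counted from the complex of the two partners; 0.5 kcal/mol or less counts as about the same. For this ring closure the calculation gives a barrier of 21.7 kcal/mol in the gas phase. The ethyl group on C2 and the dimethylamino group on C5 stay attached as spectators. The conductor-like model raises the barrier by 0.8 kcal/mol in acetonitrile and raises it by 0.5 kcal/mol in toluene: the second counts as about the same as in the gas phase. The bonds that change all lie among C2, N4, N1, C9 and C5. SMD raises the barrier by 0.9 kcal/mol in acetonitrile and raises it by 0.4 kcal/mol in toluene: the second counts as about the same as in the gas phase. Which of the two continuum models is used, the conductor-like one or SMD, moves the barrier by no more than 0.5 kcal/mol for either solvent. Charges are IAO charges. The labelled atoms are the diazo carbon C2, the nitrogens N4 and N1, and the alkene carbons C5 and C9, and at them C2-C5 and N1-C9 form, while C2-N4 and C5-C9 drop to single bonds, with N4-N1 drawn double on both sides. At the transition state the labelled atoms bear 0.33 e less charge, signs aside, than at the reactant end of the path. In every 100 steps computed alike whose labelled atoms bear over 0.10 e less charge, signs aside, at the transition state, acetonitrile in the conductor-like model lowers the barrier in 31, raises it in 32 and leaves it about the same in 37: this step belongs to the 32 with the higher barrier; in SMD acetonitrile raises this step's barrier.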